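`C1CC[C:1]([CH3:8])([N+:4](=[O:5])[O-:9])C1`

Carbon C1 of `C1CC[C:1]([CH3:8])([N+:4](=[O:5])[O-:9])C1` carries four groups: the nitro group through N4, the methyl carbon C8, and the two ring methylene carbons of a five-membered carbocycle. It bears no hydrogen of its own. Hydrogens stand on its neighbours, on C8 and on both ring methylene carbons beside it, and this case concerns H8 on C8. The nitro group offers two oxygens, O5 drawn with a double bond to N4 and O9 drawn with a single bond and a formal negative charge, opposite the formal positive charge on N4. The reaction as drawn is `C1CC[C:1]([CH3:8])([N+:4](=[O:5])[O-:9])C1>>C1CC[C:1](=[CH2:8])C1.[N:4](=[O:5])[OH:9]`. One reactant gives two products: `[CH2:8]=[C:1]1CCCC1`, which keeps the ring and has a methylene end on C1, and `[O:5]=[N:4][OH:9]`, nitrous acid. Reading across the arrow, H8-C8 breaks and H8-O9 forms, so the hydrogen passes from carbon to the nitro oxygen O9. On the carbon side, C1-N4 breaks and C8-C1 rises to a double bond. The nitrogen departs with both of its oxygens, and the product drawing keeps O5 double-bonded and O9 single-bonded to N4, now with the former H8 on O9 and with no formal charge on either N4 or O9. Written as a chain, the atoms in play in the reactant run H8, C8, C1, N4, O9, and the bond that forms joins the two ends of that chain. Every bond that changes lies inside this one molecule, and no outside partner appears in the drawing. The four ring methylene carbons stand unchanged on both sides of the arrow. The drawing alone leaves one question open: how high is the barrier to this step?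

Energies are electronic, at B3LYP-D3(BJ)/def2-SVP; the barrier is counted from the minimum at the reactant end of the path; each number in a solvent rests on single points at the gas-phase geometries and is set against the gas phase; 0.5 kcal/mol or less counts as about the same. For this elimination of nitrous acid, the calculation finds a barrier of 41.7 kcal/mol in the gas phase. For acetonitrile, the conductor-like model lowers the barrier by 0.7 kcal/mol; SMD lowers it by 0.5 kcal/mol: the second counts as about the same as in the gas phase. For toluene, the conductor-like model lowers the barrier by 0.3 kcal/mol; SMD lowers it by 0.3 kcal/mol: both count as about the same as in the gas phase. Acetonitrile and toluene leave the barrier about where the other does, 0.4 kcal/mol apart, both in the conductor-like model. By charge is meant the IAO charge. The named atoms are the ring carbon C1, the methyl carbon C8, its hydrogen H8, the nitrogen N4 and the nitro oxygens O5 and O9: as drawn, H8-C8 and C1-N4 break, H8-O9 forms and C8-C1 rises to a double bond. Signs aside, the named atoms bear about as much charge at the transition state as at the reactant end of the path. Take 100 steps computed alike whose named atoms bear about as much charge, signs aside, at the transition state: acetonitrile in the conductor-like model lowers the barrier in 46 of them, leaves it about the same in 36 and raises it in 18; this step is among the 46 with the lower barrier; in SMD acetonitrile leaves this step's barrier about the same.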